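Drawn first, the methoxycarbonyl member: `COC(=O)[C:3]1=[CH:9][CH:5]=[CH:1]C1.FC(F)[CH:7]=[O:6]>>COC(=O)[C@@:3]12C[C@@H:1]([CH:5]=[CH:9]1)[C@H:7](C(F)F)[O:6]2`. The diene `COC(=O)[C:3]1=[CH:9][CH:5]=[CH:1]C1` carries the ester group on C3, one diene terminus, while C1, the other terminus, carries only hydrogen. The partner `[O:6]=[CH:7]C(F)F` has a difluoromethyl group on C7, the carbonyl carbon, and O6 is its oxygen. In the methyl member, the diene is `C[C:3]1=[CH:9][CH:5]=[CH:1]C1`: a methyl group stands on C3 in place of the ester, and everything else stays. The varied group therefore sits directly on an atom that takes on a new bond. Two bonds form, C1-C7 and C3-O6. C5-C9 rises to a double bond, C1-C5 and C9-C3 drop to single bonds, and C7-O6 drops to a single bond.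

The forecaster reasoned that the difluoromethyl group would make the carbonyl strongly electron-poor, and that the barrier should drop as the diene gets richer in electrons. It thought the methyl group would donate weakly into the diene and raise its highest occupied orbital. It pictured that orbital concentrated at C1 and reaching for C7. The ester should instead withdraw electron density from the diene. The forecaster argued that the ester would also lose its conjugation as C3 became saturated. It expected the ester to polarise the diene the wrong way for a bond from C3 to oxygen, and it expected the ester to get in the way of the oxygen at C3. The forecaster concluded that the methyl member would have the lower barrier, and it guessed a figure for the gap.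

The setting, unless another is named: electronic energy, ωB97M-V/def2-TZVP//B3LYP-D3(BJ)/def2-SVP, the gas phase, with a barrier measured from the separated molecules. The blind forecast that the methyl member would have the lower barrier holds: the barrier in electronic energy above the separated molecules at ωB97M-V/def2-TZVP//B3LYP-D3(BJ)/def2-SVP in the gas phase for the methoxycarbonyl member, 17.6 kcal/mol, is higher than that for the methyl member, 11.3 kcal/mol. On the size of the gap, the blind forecast of 4.0 kcal/mol for the gap by which the methyl member would lie below the other, both barriers taken in electronic energy above the separated molecules at ωB97M-V/def2-TZVP//B3LYP-D3(BJ)/def2-SVP in the gas phase, came out 2.3 kcal/mol too small. From one member to the other, the barrier in electronic energy above the separated molecules at ωB97M-V/def2-TZVP//B3LYP-D3(BJ)/def2-SVP in the gas phase of the methoxycarbonyl member lies 6.3 kcal/mol above that of the methyl member.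

Now the transition states: the reacting atoms form a ring of six atoms in both, both are exo, and the methoxycarbonyl member is s-trans. The bond orders are of Wiberg's kind, in the IAO basis and the charges are IAO charges, at B3LYP-D3(BJ)/def2-SVP. The group sits on C3. The next bond to ask about is C3-O6. C3-O6 at the transition state of the methyl member, 2.19 Å, is longer than that bond at the transition state of the methoxycarbonyl member, 2.15 Å. The other new bond comes in at a C1-C7 distance of 1.92 Å at the transition state of the methoxycarbonyl member and a C1-C7 distance of 1.95 Å at the transition state of the methyl member. Bond by bond, at the transition state of the methyl member, C1-C7 is further along than C3-O6, and at the transition state of the methoxycarbonyl member, C3-O6 is less advanced than C1-C7. As for position along the path, the transition state is central in both members.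

Now the atoms of the bond nearest the group: the charge on C3 at the transition state of the methoxycarbonyl member, 0.08 e, is more negative than that at the transition state of the methyl member, 0.16 e, and the charge on O6 at the transition state of the methoxycarbonyl member, -0.47 e, is more positive than that at the transition state of the methyl member, -0.50 e. At the two atoms of the other new bond, the two members are about the same in the charge on C1 and the charge on C7, all at the transition state. At the end of the step, the reaction energy in electronic energy between the separate, relaxed molecules of the two sides at ωB97M-V/def2-TZVP//B3LYP-D3(BJ)/def2-SVP in the gas phase for the methoxycarbonyl member, -13.4 kcal/mol, is higher than that for the methyl member, -20.8 kcal/mol. Last of all, the barrier in electronic energy above the separated molecules at B3LYP-D3(BJ)/def2-SVP in the gas phase for the methoxycarbonyl member, 13.6 kcal/mol, is higher than that for the methyl member, 7.3 kcal/mol.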